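What is the barrier of the step `CO[c:4]1[cH:3][cH:8]o[cH:2]1.COC(=O)C[CH:7]=[O:9]>>COC(=O)C[C@H:7]1[C@H:2]2O[C@H:8]([CH:3]=[C:4]2OC)[O:9]1`, and what value does it take in each kind of energy?

In `CO[c:4]1[cH:3][cH:8]o[cH:2]1`, C4 carries the methoxy group. C2 stands between C4 and the ring oxygen, and C8 is the other ring carbon on that oxygen, with C3 as its neighbour. In `COC(=O)C[CH:7]=[O:9]`, the aldehyde carbon C7 carries a methylene group that leads to the ester group, and O9 is the aldehyde oxygen. Two bonds form, C2-C7 and C8-O9. C7-O9 drops to a single bond, and C4-C3 rises to a double bond. The transition state is exo, and its reacting atoms form a ring of six atoms.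

As drawn, from left to right, this step is a hetero-Diels-Alder reaction of a diene with a heterodienophile.

The forecaster reasoned that the methoxy group would enrich C2 in electrons. It thought the ester group would sharpen the electrophilic character of C7. The forecaster expected this polarization to lower the barrier. It reasoned that giving up the pi system of the ring and closing onto a carbonyl would push the barrier up. The forecaster reasoned that over the whole reaction two sigma bonds would replace the carbonyl pi bond and the pi system of the ring. It expected a carbonyl partner to give a poorer balance than an alkene. The new acetal carbon C8 should help, and the forecaster concluded that the reaction would release energy.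

Unless the sentence names something else, read every energy as electronic energy at ωB97M-V/def2-TZVP on geometries from B3LYP-D3(BJ)/def2-SVP in the gas phase and every barrier as measured from the separated molecules. The calculation places the saddle point at a barrier of 16.2 kcal/mol at ωB97M-V/def2-TZVP//B3LYP-D3(BJ)/def2-SVP in the gas phase, in electronic energy, above the separated molecules. The blind forecast of 23.0 kcal/mol for the barrier in electronic energy above the separated molecules at ωB97M-V/def2-TZVP//B3LYP-D3(BJ)/def2-SVP in the gas phase came out 6.8 kcal/mol too high.

With zero-point energy the step shows a barrier of 18.4 kcal/mol at ωB97M-V/def2-TZVP//B3LYP-D3(BJ)/def2-SVP in the gas phase, in electronic energy with zero-point energy, above the separated molecules. Enthalpy gives a barrier of 17.4 kcal/mol at ωB97M-V/def2-TZVP//B3LYP-D3(BJ)/def2-SVP in the gas phase, in enthalpy, above the separated molecules. The harmonic free energy comes to a barrier of 32.5 kcal/mol at ωB97M-V/def2-TZVP//B3LYP-D3(BJ)/def2-SVP in the gas phase, in free energy (harmonic, 1 atm), above the separated molecules. The low-mode treatment gives a barrier of 32.8 kcal/mol at ωB97M-V/def2-TZVP//B3LYP-D3(BJ)/def2-SVP in the gas phase, in free energy (low modes after Grimme, 1 atm), above the separated molecules.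

The standard state of a free energy for dissolved molecules is a fixed concentration of solute, whereas that of a gas is a fixed pressure. On that standard state the harmonic free energy gives a barrier of 30.6 kcal/mol at ωB97M-V/def2-TZVP//B3LYP-D3(BJ)/def2-SVP in the gas phase, in free energy (harmonic, 1 M), above the separated molecules. In the low-mode treatment the same standard state gives a barrier of 30.9 kcal/mol at ωB97M-V/def2-TZVP//B3LYP-D3(BJ)/def2-SVP in the gas phase, in free energy (low modes after Grimme, 1 M), above the separated molecules.

The step closes with a reaction energy of 0.9 kcal/mol at ωB97M-V/def2-TZVP//B3LYP-D3(BJ)/def2-SVP in the gas phase, in electronic energy, between the minima at the two ends of the path. The path also shows a reaction energy of 7.1 kcal/mol at B3LYP-D3(BJ)/def2-SVP in the gas phase, in electronic energy, between the minima at the two ends of the path. The two sides show a reaction energy of -7.2 kcal/mol at ωB97M-V/def2-TZVP//B3LYP-D3(BJ)/def2-SVP in the gas phase, in electronic energy, between the separate, relaxed molecules of the two sides. The blind forecast of -9.0 kcal/mol for the reaction energy in electronic energy between the separate, relaxed molecules of the two sides at ωB97M-V/def2-TZVP//B3LYP-D3(BJ)/def2-SVP in the gas phase came out 1.8 kcal/mol too low, which counts as a hit.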